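In `C/[N:9]=[N+:4](\C)[N-:1]C.C1[CH:7]=[CH:3]1>>C[N:9]1[N:4](C)[N:1](C)[C@H:3]2C[C@@H:7]12`, which bonds have to change, and how high is the barrier for that change?

Two bonds have to be made, N9-C7 and N1-C3, and nothing in the drawn structures is broken outright. As drawn, from left to right, this step is a 1,3-dipolar cycloaddition of an azimine to an alkene.

Start with the left-hand molecule, `C/[N:9]=[N+:4](\C)[N-:1]C`. It is an open chain of three nitrogens, N9, N4 and N1, and each of the three carries one methyl group. N9 is joined to N4 by a double bond. N4 bears the formal positive charge and N1 the formal negative charge, and N4-N1 is drawn as a single bond. N9 and N1 are the two ends of the chain, and N4 stands in its middle.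

The partner, `[CH:3]1=[CH:7]C1`, is cyclopropene: a three-membered ring of carbon with the double bond C7-C3 and a methylene carbon as its third ring atom. C7 and C3 carry one hydrogen each and no other group.

The two ends of the nitrogen chain are the atoms that bond to the two alkene carbons: N9 to C7, N1 to C3. Two further changes belong to the same step. N9-N4 drops to a single bond, and C7-C3 drops to a single bond. N4-N1 is single on both sides of the arrow.

The product, `C[N:9]1[C@@H:7]2C[C@@H:3]2[N:1](C)[N:4]1C`, has a new five-membered ring of N9, N4, N1, C3 and C7, fused to the three-membered ring at C3-C7. The formal charges are gone: each nitrogen now bears its methyl group and two ring bonds. C3 and C7 each bear a hydrogen, and both are drawn as stereocentres.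

Electronic energies in the gas phase, barriers from the separated molecules; both levels on geometries from B3LYP-D3(BJ)/def2-SVP. At M06-2X/def2-TZVP this step's barrier is 13.2 kcal/mol, at ωB97M-V/def2-TZVP 13.1 kcal/mol: a move by -0.1 kcal/mol. That move has a median of -0.6 kcal/mol in its class (154 steps computed alike) and runs from -1.4 kcal/mol to +0.2 kcal/mol in eight of ten: this step lies inside that span. Add the class's median to a barrier at M06-2X/def2-TZVP: in eight of ten or more of these steps the sum lay within 0.8 kcal/mol of the barrier at ωB97M-V/def2-TZVP; on a next step of the class allow for as much. Held against this step: the sum, 12.6 kcal/mol, lies 0.5 kcal/mol from the barrier at ωB97M-V/def2-TZVP, 13.1 kcal/mol: inside the allowance.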